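`CC[C:8]#[N+:2][N-:6]C.C1COC([C:9]#[N:4])O1>>CC[c:8]1[n:2][n:6](C)[c:9](C2OCCO2)[n:4]1`

`CC[C:8]#[N+:2][N-:6]C.FC(F)(F)[C:9]#[N:4]>>CC[c:8]1[n:2][n:6](C)[c:9](C(F)(F)F)[n:4]1`

Taken from left to right as drawn, each of the two reactions is a 1,3-dipolar cycloaddition of a nitrile imine to a cyano group.

The single change between the two structures is the group on C9: a 1,3-dioxolan-2-yl ring in the 1,3-dioxolan-2-yl member, a trifluoromethyl group in the trifluoromethyl member. Left-hand side, both members: two separate molecules. One is the nitrile imine, with an ethyl group on C8, C8 triple-bonded to N2, and N2 joined to N6, which carries a methyl group and the negative charge; N2 carries the positive charge. The other is the nitrile, C9 triple-bonded to N4, with the varied group on C9. Right-hand side: one neutral molecule with a five-membered ring of two carbons and three nitrogens. The ring runs C8, N2, N6, C9, N4 and back to C8. The new bonds are C8-N4 and N6-C9, two bonds that the left-hand side lacks. Neither triple bond remains: C8-N2 and N4-C9 each stand as ring bonds on the right. The varied group is attached directly to C9 on both sides, so it sits on an atom whose bonds change: on the left on the nitrile carbon, on the right on the ring carbon between N6 and N4. In the 1,3-dioxolan-2-yl member the atom bound to C9 is the ring carbon between the two oxygens; in the trifluoromethyl member it is the carbon bearing the three fluorines.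

Gas phase and electronic energy are common to the four reaction energies; either member's reaction energy is a difference between the separate, relaxed molecules of the two sides: right-hand side less left-hand side; lower means further towards the negative; at 1.0 kcal/mol or less apart, two reaction energies are too close to call; the structures of reactants and products were optimised once, at B3LYP-D3(BJ)/def2-SVP, and both levels use them.

At B3LYP-D3(BJ)/def2-SVP the reaction energy of the 1,3-dioxolan-2-yl member is -90.2 kcal/mol and that of the trifluoromethyl member -94.5 kcal/mol; the difference comes to 4.3 kcal/mol, and the lower value belongs to the trifluoromethyl member.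

At ωB97M-V/def2-TZVP the 1,3-dioxolan-2-yl member shows a reaction energy of -91.6 kcal/mol, the trifluoromethyl member one of -96.8 kcal/mol: a difference of 5.2 kcal/mol, and the trifluoromethyl member lies lower.

Run the trifluoromethyl member's reaction forwards and the 1,3-dioxolan-2-yl member's backwards, on paper: the energy of that exchange is the trifluoromethyl member's reaction energy less the 1,3-dioxolan-2-yl member's.

As the level changes, the 1,3-dioxolan-2-yl member's reaction energy shifts by -1.4 kcal/mol, the trifluoromethyl member's by -2.3 kcal/mol: the difference goes from -4.3 kcal/mol to -5.2 kcal/mol, a change of 0.9 kcal/mol.

The count for this class covers 30 pairs built from 34 reactions: 0.6 kcal/mol is the median size of a difference's change, 2.0 kcal/mol that of a reaction energy's shift; in eight pairs out of ten the change is 1.1 kcal/mol or less; a lower member can be named at B3LYP-D3(BJ)/def2-SVP in 20 pairs: at ωB97M-V/def2-TZVP the same member is lower in 20, the other in none, and the call is too close in none; this pair was itself counted for the class.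

On a further pair from this class, the difference at B3LYP-D3(BJ)/def2-SVP serves as the estimate at ωB97M-V/def2-TZVP, to within 1.1 kcal/mol eight times out of ten; the ranking is kept in 20 of 20 ranked pairs; single reaction energies are shifted at least twice as much, 2.0 kcal/mol against 0.6 kcal/mol in the median; the accuracy of either level is not what these counts test.

Carried over unchanged, this pair's difference would be off by 0.9 kcal/mol, within the 1.1 kcal/mol allowed; at B3LYP-D3(BJ)/def2-SVP as at ωB97M-V/def2-TZVP, the lower reaction energy belongs to the trifluoromethyl member.

How often such an estimate holds was counted on some computed cases of the class; for further cases it may hold less often.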